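`C1CC1[N+:3](=[CH2:8])[O-:9].C/[CH:4]=[CH:1]/C=O`

The ring of atoms in which the bonds change at the saddle point has five members, C8, N3, O9, C1 and C4, and it belongs to the step `C1CC1[N+:3](=[CH2:8])[O-:9].C/[CH:4]=[CH:1]/C=O>>C[C@H:4]1[CH2:8][N:3](C2CC2)[O:9][C@@H:1]1C=O`. Three of these atoms come from the nitrone `[CH2:8]=[N+:3]([O-:9])C1CC1`: the methylene carbon C8, the nitrogen N3, which also carries the cyclopropyl group, and the oxygen O9. The other two come from the alkene `C/[CH:4]=[CH:1]/C=O`: C4, which carries the methyl group, and C1, which carries the formyl group. Each of these two alkene carbons has one hydrogen, while C8 has two. As drawn, N3 bears a formal positive charge and O9 a formal negative charge, and C8 is joined to N3 by a double bond, as C4 is to C1. The methyl and formyl groups stand trans across C4-C1. The product `C[C@H:4]1[CH2:8][N:3](C2CC2)[O:9][C@@H:1]1C=O` shows what has to happen. Two bonds form, C8-C4 and O9-C1, which joins the methylene carbon to the methyl-bearing carbon and the oxygen to the formyl-bearing carbon. C8-N3 drops to a single bond, and C4-C1 drops to a single bond. N3-O9 is drawn single on both sides of the arrow. The product carries no formal charge: N3 has three single bonds and O9 has two. The five atoms are now closed into a saturated ring, with C4 and C1 drawn as stereocentres. The formyl group keeps its carbon-oxygen double bond as drawn, and the cyclopropyl ring stays closed. The transition state of the step is endo, with the formyl group s-cis to the reacting C4-C1 double bond.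

Energies are electronic, at B3LYP-D3(BJ)/def2-SVP; the barrier is counted from the complex of the two partners; each number in a solvent rests on single points at the gas-phase geometries and is set against the gas phase; 0.5 kcal/mol or less counts as about the same. In the calculation this cycloaddition has a barrier of 12.1 kcal/mol in the gas phase. In the conductor-like model acetonitrile lowers the barrier by 0.5 kcal/mol and toluene lowers it by 0.2 kcal/mol: both count as about the same as in the gas phase. In SMD acetonitrile lowers the barrier by 0.9 kcal/mol and toluene lowers it by 0.3 kcal/mol: the second counts as about the same as in the gas phase. For each solvent the two continuum models, the conductor-like one and SMD, give barriers within 0.5 kcal/mol of each other. C8 and O9 are the two ends of the nitrone that take up the new bonds. By charge is meant the IAO charge. The labelled atoms are C8, N3 and O9 of the nitrone and C4 and C1 of the alkene: at them C8-C4 forms, O9-C1 forms, C8-N3 drops to a single bond and C4-C1 drops to a single bond. The labelled atoms bear 0.23 e less charge, whatever its sign, at the transition state than at the reactant end of the path. In every 100 steps computed alike whose labelled atoms bear over 0.10 e less charge, signs aside, at the transition state, acetonitrile in the conductor-like model lowers the barrier in 31, raises it in 33 and leaves it about the same in 36: this step belongs to the 36 with about the same barrier; in SMD acetonitrile lowers this step's barrier.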